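I start with what is drawn. The dipole is `C1CC1[N+:6](=[CH2:1])[O-:9]`: N6 carries the positive formal charge and a three-membered carbon ring, and it is bonded to the methylene end C1 and to O9, which carries the negative formal charge. The partner is the imine `FC(F)(F)[N:3]=[CH2:2]`: N3 carries the trifluoromethyl group, and C2 is a plain methylene end.

The dipole offers C1 and O9. The imine offers N3 and C2. I see two ways to join them. In one, C1-N3 and O9-C2 form, and a ring of five atoms closes: `FC(F)(F)[N:3]1[CH2:2][O:9][N:6](C2CC2)[CH2:1]1`. In the other, C1-C2 and O9-N3 form, and a ring of five atoms closes again: `FC(F)(F)[N:3]1[CH2:2][CH2:1][N:6](C2CC2)[O:9]1`. In both, C1-N6 drops to a single bond. N3-C2 drops to a single bond as well.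

Each way comes in two forms. In exo, the trifluoromethyl group on N3 points away from N6. In endo, it points to the side of N6. That makes four paths, and I name them: the exo carbon to dipole oxygen path, the endo carbon to dipole oxygen path, the exo carbon to dipole carbon path and the endo carbon to dipole carbon path.

For the exo carbon to dipole carbon path and for the endo carbon to dipole carbon path alike: this way round is one of two ways in which these two partners could add; calculation alone does not settle which way such partners take in an experiment.

I have three questions now. How far has each new bond come at its transition state? How high is each barrier? What goes with the barrier?

I take the bonds one path at a time. The bond orders are of Wiberg's kind, in the IAO basis and the charges are IAO charges, at B3LYP-D3(BJ)/def2-SVP. I begin with the exo form of the oxygen pair: C1-N3 has made 31% of its change in bond order at the transition state of the exo carbon to dipole oxygen path, and O9-C2 has made 56% of its change in bond order. On to the endo form: C1-N3 has made 40% of its change in bond order at the transition state of the endo carbon to dipole oxygen path, and O9-C2 has made 51% of its change in bond order.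

Now I turn to the pair that joins carbon to carbon, exo form in hand: C1-C2 has made 59% of its change in bond order at the transition state of the exo carbon to dipole carbon path, and O9-N3 has made 26% of its change in bond order. Which new bond has come further there? At the transition state of the exo carbon to dipole carbon path, C1-C2 is further along than O9-N3. The endo form is next: C1-C2 has made 66% of its change in bond order at the transition state of the endo carbon to dipole carbon path, and O9-N3 has made 23% of its change in bond order. And which new bond has come further here? At the transition state of the endo carbon to dipole carbon path, C1-C2 is further along than O9-N3. Where does each saddle point sit along its path? The transition state is central in all four paths.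

With the bonds placed, I ask how high each saddle point stands. Barriers are counted from the separated molecules; unless something else is named they are given in electronic energy, in the gas phase, at ωB97M-V/def2-TZVP//B3LYP-D3(BJ)/def2-SVP. I set the four paths side by side: in rising order of the barrier in electronic energy above the separated molecules at ωB97M-V/def2-TZVP//B3LYP-D3(BJ)/def2-SVP in the gas phase: the endo carbon to dipole oxygen path, 3.7 kcal/mol; the exo carbon to dipole oxygen path, 4.9 kcal/mol; the exo carbon to dipole carbon path, 12.3 kcal/mol; the endo carbon to dipole carbon path, 16.8 kcal/mol. Across the four, the calculation has a range of 13.1 kcal/mol between the lowest and the highest value of the barrier in electronic energy above the separated molecules at ωB97M-V/def2-TZVP//B3LYP-D3(BJ)/def2-SVP in the gas phase in the series.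

I look at the oxygen pair, exo against endo: the barrier in electronic energy above the separated molecules at ωB97M-V/def2-TZVP//B3LYP-D3(BJ)/def2-SVP in the gas phase of the endo carbon to dipole oxygen path lies 1.2 kcal/mol below that of the exo carbon to dipole oxygen path. The verdict on that pair comes next: the endo carbon to dipole oxygen path is favoured over the exo carbon to dipole oxygen path, of the paths computed. I hold the same endo path against the carbon pair: the barrier in electronic energy above the separated molecules at ωB97M-V/def2-TZVP//B3LYP-D3(BJ)/def2-SVP in the gas phase of the endo carbon to dipole oxygen path lies 8.6 kcal/mol below that of the exo carbon to dipole carbon path. One comparison remains: the barrier in electronic energy above the separated molecules at ωB97M-V/def2-TZVP//B3LYP-D3(BJ)/def2-SVP in the gas phase of the endo carbon to dipole oxygen path lies 13.1 kcal/mol below that of the endo carbon to dipole carbon path.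

In what do the four transition states differ? I look at the dipole's two ends, O9 to begin with: in rising order of the charge on O9 at the transition state: the endo carbon to dipole oxygen path, -0.41 e; the exo carbon to dipole oxygen path, -0.38 e; the endo carbon to dipole carbon path, -0.34 e, and the exo carbon to dipole carbon path, -0.34 e, about the same.

Does the charge on O9 go along with the barrier here?

Among the four paths, in every pair that differs in both, the lower barrier in electronic energy above the separated molecules at ωB97M-V/def2-TZVP//B3LYP-D3(BJ)/def2-SVP in the gas phase goes with the more negative charge on O9 at the transition state; in one further pair the barrier differs though that charge does not.

I turn to C1.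

In rising order of the charge on C1 at the transition state: the exo carbon to dipole carbon path, -0.19 e, and the endo carbon to dipole carbon path, -0.18 e, about the same; the exo carbon to dipole oxygen path, -0.10 e, and the endo carbon to dipole oxygen path, -0.09 e, about the same.

Does the charge on C1 go along with the barrier here?

Among the four paths, in every pair that differs in both, the lower barrier in electronic energy above the separated molecules at ωB97M-V/def2-TZVP//B3LYP-D3(BJ)/def2-SVP in the gas phase goes with the less negative charge on C1 at the transition state; in two further pairs the barrier differs though that charge does not.

Now I compare the two products.

In rising order of the reaction energy in electronic energy between the separate, relaxed molecules of the two sides at ωB97M-V/def2-TZVP//B3LYP-D3(BJ)/def2-SVP in the gas phase: the endo carbon to dipole oxygen path, -31.4 kcal/mol, and the exo carbon to dipole oxygen path, -31.4 kcal/mol, about the same; the endo carbon to dipole carbon path, -2.9 kcal/mol, and the exo carbon to dipole carbon path, -2.9 kcal/mol, about the same.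

Does the reaction energy go along with the barrier here?

Among the four paths, in every pair that differs in both, the lower barrier in electronic energy above the separated molecules at ωB97M-V/def2-TZVP//B3LYP-D3(BJ)/def2-SVP in the gas phase goes with the lower reaction energy between the separate, relaxed molecules of the two sides; in two further pairs the barrier differs though the reaction energy does not.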